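Question: which bonds change in the step `O=[C:8]=[C:1](Cl)Cl.O=[C:5]=[C:6](Cl)Cl>>O=[C:8]1[C:1](Cl)(Cl)[C:5](=O)[C:6]1(Cl)Cl`, and what barrier does the calculation give for it?

As drawn, from left to right, this step is a [2+2] cycloaddition of two ketenes to a cyclobutane-1,3-dione.

Two chlorine atoms sit on C1 and two on C6, while C8 and C5 each carry a doubly bonded oxygen. Both reactants are the same molecule, dichloroketene, labelled `O=[C:8]=[C:1](Cl)Cl` on one side and `O=[C:5]=[C:6](Cl)Cl` on the other. In each, a chain of oxygen, carbon and carbon runs through two double bonds, with the oxygen-bearing carbon in the middle and the dichloro carbon at the end. Neither molecule holds a hydrogen. C1-C5 forms between the dichloro carbon of one molecule and the oxygen-bearing carbon of the other. C8-C6 forms between the remaining pair, with the roles of the two molecules exchanged. C1-C8 drops to a single bond, and C6-C5 drops to a single bond as well. The product `O=[C:8]1[C:1](Cl)(Cl)[C:5](=O)[C:6]1(Cl)Cl` has a four-membered ring running C8, C1, C5, C6, with the two carbonyl carbons C8 and C5 opposite each other and the two dichloro carbons C1 and C6 opposite each other.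

A solvent model enters by single points alone, on the geometries optimised in the gas phase; the level is B3LYP-D3(BJ)/def2-SVP throughout, and the kind of energy is electronic; each barrier stands above the separated molecules. This step's barrier stands at 7.8 kcal/mol in the gas phase and at 5.9 kcal/mol in a conductor-like polarizable continuum model of toluene, and the shift is -1.9 kcal/mol. With 51 steps of this class counted, the barrier shifts by a median of -2.5 kcal/mol, in eight of ten steps by -3.5 kcal/mol to -1.7 kcal/mol; this step, itself counted, lies within that span. With a further step of the class in view, take 2.5 kcal/mol off its barrier in the gas phase to estimate the one in the conductor-like model of toluene; the margin that goes with the estimate is 1.0 kcal/mol, the farthest that the span runs from its median; no error of a continuum model is in that margin, only the spread of the shift. With this step's own numbers the rule reads 7.8 kcal/mol less 2.5 kcal/mol, or 5.3 kcal/mol, beside 5.9 kcal/mol computed in the conductor-like model of toluene, a distance of 0.6 kcal/mol, inside the margin; with nothing taken off the gap would be 1.9 kcal/mol.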